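How does the step `CC[N:9]=[N+:6]=[N-:7].C1COC([C:2]#[N:8])O1>>CC[n:9]1[n:6][n:7][n:8][c:2]1C1OCCO1` run, and how high is its barrier?

The bonds change in a ring of five atoms: N9, N6, N7, N8 and C2. As drawn, from left to right, this step is a 1,3-dipolar cycloaddition of an organic azide to a cyano group. Partner A is `CC[N:9]=[N+:6]=[N-:7]`, which bears N6, N7 and N9, and partner B is `[N:8]#[C:2]C1OCCO1`, which bears C2 and N8. In partner A, N9, N6 and N7 form a chain, with the formal positive charge on N6 and the formal negative charge on N7. In partner B, C2 and N8 share a triple bond. N9 carries an ethyl group, and C2 carries a ring with two oxygen atoms. Two bonds form, N9-C2 and N7-N8, and each of them joins partner A to partner B. In the product the five atoms make up one ring.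

Do the two bonds form in one stage or in two? Along the path the bonds change in one stage. The saddle point shows N9-C2 at 1.90 Å and N7-N8 at 2.18 Å at the transition state. Charges are IAO charges and bond orders are Wiberg bond orders in the IAO basis, at B3LYP-D3(BJ)/def2-SVP. How much bonding do these distances carry? The structure holds a bond order of 0.42 for N9-C2 at the transition state and a bond order of 0.32 for N7-N8. What share of the whole change is that? N9-C2 has made 33% of its change in bond order, and N7-N8 has made 24% of its change in bond order. And the drawn triple bond C2-N8? It stands at a bond order of 2.47 for C2-N8. Where between reactant and product does this structure lie? The transition state is early. Which partner gives electrons? Partner A has given up 0.11 e of charge at the transition state, and partner B has taken up 0.11 e of charge at the transition state.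

Now the energies. Unless something else is named, an energy here is a free energy (low modes after Grimme, 1 atm) at ωB97X-D/def2-TZVP on geometries from B3LYP-D3(BJ)/def2-SVP in the gas phase and a barrier is counted from the separated molecules. What does it cost to bend each partner into shape? The electronic distortion energy of partner B at B3LYP-D3(BJ)/def2-SVP in the gas phase, 9.2 kcal/mol, is smaller than that of partner A, 21.7 kcal/mol. What do the partners win back from each other? The 21.7 kcal/mol of electronic energy to distort partner A, the 9.2 kcal/mol of electronic energy to distort partner B and the electronic interaction energy of -16.1 kcal/mol between them add up to the barrier of 14.8 kcal/mol in electronic energy above the separated molecules at B3LYP-D3(BJ)/def2-SVP in the gas phase. How high is the climb for the free energy? The calculation arrives at a barrier that comes to 37.8 kcal/mol above the separated molecules, in free energy (low modes after Grimme, 1 atm) at ωB97X-D/def2-TZVP//B3LYP-D3(BJ)/def2-SVP in the gas phase. Where does the step end? It ends with a reaction energy that comes to -17.8 kcal/mol between the separate, relaxed molecules of the two sides, in free energy (low modes after Grimme, 1 atm) at ωB97X-D/def2-TZVP//B3LYP-D3(BJ)/def2-SVP in the gas phase.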